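`C[C:1]1(C)[CH:2]=[CH:8][CH:4]=[C:9](c2cccc(C#N)c2)[S:6]1>>C[C:1](C)=[CH:2]/[CH:8]=[CH:4]\[C:9](c1cccc(C#N)c1)=[S:6]`

`CCO[C:9]1=[CH:4][CH:8]=[CH:2][C:1](C)(C)[S:6]1>>CCO[C:9](/[CH:4]=[CH:8]\[CH:2]=[C:1](C)C)=[S:6]`

Taken from left to right as drawn, the one reaction is a six-electron ring opening of a 2H-thiopyran, in which the bond from sulfur to the saturated ring carbon breaks, to an open-chain thiocarbonyl compound with a cis middle double bond and so is the other.

The single change between the two left-hand structures is the group on C9: the 3-cyanophenyl member carries a 3-cyanophenyl group there, the ethoxy member an ethoxy group. Each left-hand side is one molecule, a six-membered ring of one sulfur atom and five carbon atoms. In both members the ring runs S6, C1, C2, C8, C4, C9 and back to S6; C1 is the saturated ring carbon and bears two methyl groups, and C2-C8 and C4-C9 are the double bonds of the ring. Each right-hand side is again one molecule, an open chain with S6 at one end and C1 with its two methyl groups at the other. In both members S6-C1 breaks, and no new connection between atoms appears. S6-C9 rises to a double bond, C1-C2 rises to a double bond and C8-C4 rises to a double bond, while C2-C8 drops to a single bond and C4-C9 drops to a single bond. The changed group stands on C9 on both sides, directly on an atom whose bonds change; C9 is bonded to S6, one end of the broken bond, and to C4. In the ethoxy member the oxygen of the group is bonded to C9. In the 3-cyanophenyl member a carbon of the benzene ring is bonded to C9, and the cyano group lies further off, meta to that carbon.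

The structures of reactants and products were optimised once, at B3LYP-D3(BJ)/def2-SVP, and both levels use them; which member has the lower, that is the more negative, reaction energy is said only for differences above 1.0 kcal/mol; one definition serves both members: right-hand side less left-hand side, taken between the reactant and the product, each at its lowest located minimum; the reaction energies compared are electronic ones, for the gas phase.

At B3LYP-D3(BJ)/def2-SVP, 13.5 kcal/mol is computed as the reaction energy of the 3-cyanophenyl member, -1.3 kcal/mol as that of the ethoxy member; the ethoxy member's reaction energy is the lower of the two, by 14.8 kcal/mol.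

At B3LYP-D3(BJ)/def2-TZVP the 3-cyanophenyl member shows a reaction energy of 13.3 kcal/mol, the ethoxy member one of -0.9 kcal/mol, so that the ethoxy member lies 14.2 kcal/mol lower.

The ethoxy member's reaction energy less the 3-cyanophenyl member's equals the energy of an exchange on paper, in which the ethoxy member's reaction runs forwards and the 3-cyanophenyl member's backwards.

From B3LYP-D3(BJ)/def2-SVP to B3LYP-D3(BJ)/def2-TZVP, -0.2 kcal/mol is the shift of the 3-cyanophenyl member's reaction energy and +0.4 kcal/mol that of the ethoxy member's; the difference was -14.8 kcal/mol and becomes -14.2 kcal/mol: a change of 0.6 kcal/mol.

For 263 pairs from 242 reactions of the class, one reaction energy shifts by 0.6 kcal/mol and a pair's difference by 0.4 kcal/mol (median sizes); in eight pairs out of ten the difference changes by 0.7 kcal/mol at most; a lower member is named at B3LYP-D3(BJ)/def2-SVP in 222 pairs; at B3LYP-D3(BJ)/def2-TZVP that member stays lower in 216, gives way in none, and the call is too close in 6; this pair is part of that count.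

For one more pair from the class, take the difference as it stands at B3LYP-D3(BJ)/def2-SVP and use that value at B3LYP-D3(BJ)/def2-TZVP: eight pairs out of ten stay within 0.7 kcal/mol; of the 222 ranked pairs the ranking survives in 216; the 0.4 kcal/mol of a difference compares with 0.6 kcal/mol for a reaction energy on its own: larger, though not double; what is measured is the change of level, not the error of either level.

Carried over unchanged, this pair's difference would be off by 0.6 kcal/mol, within the 0.7 kcal/mol allowed; and the ethoxy member keeps the lower reaction energy from B3LYP-D3(BJ)/def2-SVP to B3LYP-D3(BJ)/def2-TZVP.

How often such an estimate holds was counted on some computed cases of the class; for further cases it may hold less often.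

With the geometries unchanged, a better level, ωB97M-V/def2-TZVP, gives reaction energies of +20.2 kcal/mol for the 3-cyanophenyl member and +5.5 kcal/mol for the ethoxy member. In electronic energy the step for the ethoxy member is therefore uphill, not downhill.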